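`FC(F)(F)/[CH:5]=[CH:8]/[CH:7]=[CH2:9].O=C1C=CC(=O)[CH:1]=[C:2]1Cl`

I start with what both reactions share. The ring partner is identical, `O=C1C=CC(=O)[C:2](Cl)=[CH:1]1`: chlorine sits on C2, hydrogen on C1, and C2-C1 is the double bond that reacts. The chain across from it has the same four reacting carbons: C9 is a methylene end, then come C7, C8 and C5. In both reactions C9-C2 and C5-C1 form. C7-C8 rises to a double bond. C9-C7, C8-C5 and C2-C1 drop to single bonds. A new ring of six carbons results. At the transition state the reacting atoms form a ring of six atoms, exo, in both.

One thing differs: the group on C5. In `[CH2:9]=[CH:7]/[CH:8]=[CH:5]/C(F)(F)F` it is a trifluoromethyl group, in `[CH2:9]=[CH:7]/[CH:8]=[CH:5]/C` a methyl group. I note the place. C5 is an atom that gains a bond, and the group stands directly on it. My questions are clear now. How high is each barrier? How long is each new bond at the transition state? Where does each reaction end?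

I begin with the energies: barriers are counted from the separated molecules; unless something else is named they are given in electronic energy, in the gas phase, at ωB97M-V/def2-TZVP//B3LYP-D3(BJ)/def2-SVP. From the methyl member to the trifluoromethyl member the barrier in electronic energy above the separated molecules at ωB97M-V/def2-TZVP//B3LYP-D3(BJ)/def2-SVP in the gas phase goes up by 5.9 kcal/mol, from 15.9 kcal/mol to 21.8 kcal/mol.

Now the transition states. For how far a bond has come, by bond order is meant the Wiberg bond order in the IAO basis, at B3LYP-D3(BJ)/def2-SVP. The group stands on C5. I look at C5-C1 now. In the optimised structures, C5-C1 at the transition state of the methyl member, 2.29 Å, is longer than that bond at the transition state of the trifluoromethyl member, 2.23 Å.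

Next I take the other new bond, C9-C2, at the methylene end. Here the calculation has C9-C2 at the transition state of the methyl member, 2.17 Å, is shorter than that bond at the transition state of the trifluoromethyl member, 2.25 Å.

How do the two new bonds compare inside each member? I take the trifluoromethyl member now: C9-C2 at the transition state of the trifluoromethyl member, 2.25 Å, and C5-C1, 2.23 Å, are about the same. I turn to the methyl member: C9-C2 at the transition state of the methyl member, 2.17 Å, is shorter than C5-C1, 2.29 Å. Its bond orders add this: at the transition state of the methyl member, C9-C2 and C5-C1 are about equally far along.

What about the pair as a whole? Here the two members are about the same in the mean share of their change in bond order that the two forming bonds have made and the synchronicity, all at the transition state. On position along the path, the transition state is early in both members.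

Where does each step end? I compare the two products with their starting molecules: the reaction energy in electronic energy between the separate, relaxed molecules of the two sides at ωB97M-V/def2-TZVP//B3LYP-D3(BJ)/def2-SVP in the gas phase for the methyl member, -44.7 kcal/mol, and that for the trifluoromethyl member, -43.8 kcal/mol, are about the same.

I also have a second pair of barriers to set beside the ones I began with: the barrier in electronic energy above the separated molecules at B3LYP-D3(BJ)/def2-SVP in the gas phase for the trifluoromethyl member, 14.3 kcal/mol, is higher than that for the methyl member, 8.9 kcal/mol.

Does the barrier go with the C5-C1 distance at the transition state in this pair?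

In this pair the lower barrier in electronic energy above the separated molecules at ωB97M-V/def2-TZVP//B3LYP-D3(BJ)/def2-SVP in the gas phase goes with the longer C5-C1 distance at the transition state.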